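Structures first. The dimethoxyboryl case as drawn: `CS(=O)(=O)[N:6]=[N+:8]=[N-:1].COB(OC)[C:2]#[CH:3]>>COB(OC)[c:2]1[n:6](S(C)(=O)=O)[n:8][n:1][cH:3]1`. The azide `CS(=O)(=O)[N:6]=[N+:8]=[N-:1]` carries a methylsulfonyl group on N6, and the alkyne `[CH:3]#[C:2]B(OC)OC` carries the dimethoxyboryl group on C2, with a bare hydrogen on C3. The second case keeps the same azide and swaps only that group: the alkyne is `[CH:3]#[C:2]SC`, with the methylthio group on C2. The varied group sits directly on C2, an atom that gains a bond. Two bonds form, N6-C2 and N1-C3, and the products are `COB(OC)c1cnnn1S(C)(=O)=O` and `CSc1cnnn1S(C)(=O)=O`, each with the group on the ring carbon next to the sulfonyl-bearing nitrogen.

The forecaster reasoned that the sulfonyl group would drain the azide and make it want an alkyne with a high-lying filled orbital. The forecaster argued that the sulfur lone pair would feed the triple bond and raise that orbital. The dimethoxyboryl group should instead pull density from the triple bond and lower that orbital. Two electron-poor partners would then leave neither frontier interaction strong. The forecaster concluded that the methylthio member would have the lower barrier, and it guessed how wide the gap would be.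

The setting, unless another is named: electronic energy, ωB97M-V/def2-TZVP//B3LYP-D3(BJ)/def2-SVP, the gas phase, with a barrier measured from the separated molecules. The blind forecast that the methylthio member would have the lower barrier does not hold: the barrier in electronic energy above the separated molecules at ωB97M-V/def2-TZVP//B3LYP-D3(BJ)/def2-SVP in the gas phase for the methylthio member, 18.2 kcal/mol, is higher than that for the dimethoxyboryl member, 15.6 kcal/mol. In the calculation, the barrier in electronic energy above the separated molecules at ωB97M-V/def2-TZVP//B3LYP-D3(BJ)/def2-SVP in the gas phase of the methylthio member lies 2.6 kcal/mol above that of the dimethoxyboryl member. As for the size of that gap, the blind forecast of 3.0 kcal/mol for the gap by which the methylthio member would lie below the other, both barriers taken in electronic energy above the separated molecules at ωB97M-V/def2-TZVP//B3LYP-D3(BJ)/def2-SVP in the gas phase, came out 5.6 kcal/mol too large. For the same two members, the barrier in electronic energy above the separated molecules at B3LYP-D3(BJ)/def2-SVP in the gas phase for the dimethoxyboryl member, 6.7 kcal/mol, is lower than that for the methylthio member, 9.0 kcal/mol.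

Now each transition state, taken bond by bond. The bond orders are of Wiberg's kind, in the IAO basis and the charges are IAO charges, at B3LYP-D3(BJ)/def2-SVP. The group stands on C2. The bond to ask about next is N6-C2. The share of its change in bond order that N6-C2 has made at the transition state of the methylthio member, 11%, is smaller than that at the transition state of the dimethoxyboryl member, 18%. At C2, the charge on C2 at the transition state of the methylthio member, -0.16 e, is more negative than that at the transition state of the dimethoxyboryl member, -0.10 e. At N6, the charge on N6 at the transition state of the dimethoxyboryl member, -0.46 e, is more positive than that at the transition state of the methylthio member, -0.53 e. Then N1-C3, the bond at the unsubstituted end. The two members are about the same in the share of its change in bond order that N1-C3 has made, the charge on N1 and the charge on C3, all at the transition state. Comparing the two bonds within a member, N1-C3 is further along than N6-C2 at the transition state of the methylthio member. Along the path, the transition state is early in both members. At the product end, the reaction energy in electronic energy between the separate, relaxed molecules of the two sides at ωB97M-V/def2-TZVP//B3LYP-D3(BJ)/def2-SVP in the gas phase for the dimethoxyboryl member, -63.7 kcal/mol, and that for the methylthio member, -63.3 kcal/mol, are about the same.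

Does the charge on N6 at the transition state go along with the barrier in this pair?

In this pair the lower barrier in electronic energy above the separated molecules at ωB97M-V/def2-TZVP//B3LYP-D3(BJ)/def2-SVP in the gas phase goes with the less negative charge on N6 at the transition state.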